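`[OH+]=C([CH:4]=[CH2:7])[C:5](Br)=[CH2:8]`

Made: C7-C8 forms, and it is the one new bond of this step. Broken outright: none. What goes instead is double-bond order: C7-C4 drops to a single bond, and C5-C8 drops to a single bond.

Now the atoms, to keep the arms apart. The reactant `[OH+]=C([CH:4]=[CH2:7])[C:5](Br)=[CH2:8]` has a central carbon, unlabelled, that carries an oxygen through a double bond, and the formal positive charge sits on that oxygen. Two arms hang on this central carbon. One arm is C4 and C7: C4 has one hydrogen, C7 is a methylene end. The other arm is C5 and C8: C5 carries the bromine, C8 is a methylene end.

The product `OC1=[C:5](Br)[CH2:8][CH2:7][CH+:4]1` is a five-membered ring. Going round it, the atoms are the central carbon, C5, C8, C7 and C4. As drawn, the central carbon now carries a hydroxyl group and a double bond to C5, the bromine stays on C5, C7 and C8 are both methylene groups, and the formal positive charge has moved from the oxygen to C4.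

Drawings give the two ends. What is open lies between them. One convention to keep in mind for that: bond orders are Wiberg bond orders in the IAO basis.

So, the open questions. Where on the path does the transition state lie? How high is it? How far has C7-C8 come at that point? Where does C7-C8 reach the midpoint of its change? And how many stages does the path have?

Heights need a convention of their own: barriers are counted from the minimum at the reactant end of the path; unless something else is named they are given in electronic energy, in the gas phase, at B3LYP-D3(BJ)/def2-SVP.

Now along the path from the reactant end. The thing to look at is the gap between the two methylene ends, C7 and C8. At the transition state, at 46% of the stretch of the path in which the bonds change the electronic energy at B3LYP-D3(BJ)/def2-SVP in the gas phase is 13.0 kcal/mol above the minimum at the reactant end of the path, with C7-C8 at 2.21 Å (bond order 0.38). As for where that places it, judged by how far the bond changes have come, the transition state is early.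

The height of the climb is a barrier in electronic energy above the minimum at the reactant end of the path at B3LYP-D3(BJ)/def2-SVP in the gas phase that comes to 13.0 kcal/mol. Beside it stands a barrier in electronic energy above the minimum at the reactant end of the path at ωB97M-V/def2-TZVP//B3LYP-D3(BJ)/def2-SVP in the gas phase that comes to 14.0 kcal/mol.

Past the saddle point the thing to look at stays the new bond, and the next mark is the midpoint of its change. C7-C8 reaches half of its change at 56% of the stretch of the path in which the bonds change.

Is there a stop on the way to the ring? The path has a single stage.

Now the other end of the stretch, where the ring closes. Near the product end, at 96% of the stretch of the path in which the bonds change the electronic energy at B3LYP-D3(BJ)/def2-SVP in the gas phase is 8.6 kcal/mol below the minimum at the reactant end of the path, with C7-C8 at 1.61 Å (bond order 0.93).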